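As drawn, `C[N:7]([CH2:9][CH:5]=[CH2:1])[C:6](CC#N)=[CH2:3]` is a tertiary amine in which N7 bears three carbon groups: a methyl group, the allyl chain that runs from C9 through C5 to the terminal methylene C1, and the vinylic carbon C6. C6 in turn carries a cyanomethyl group and is doubly bonded to the terminal methylene C3. The product, `C/[N:7]=[C:6](/CC#N)[CH2:3][CH2:1][CH:5]=[CH2:9]`, keeps the methyl group on N7 and the cyanomethyl group on C6. Between the two drawings, C3-C1 forms and N7-C9 breaks. C6-N7 rises to a double bond and so does C9-C5, whereas C3-C6 drops to a single bond, as does C5-C1. At the transition state the reacting atoms form a ring of six atoms, in a boat shape.

What would one expect from the structures alone? The forecaster pictured a single cyclic transition state with no intermediate, so the path should run in one stage. The forecaster reasoned that the lone pair on N7 feeds the adjacent double bond, and that this should weaken the bond from N7 to the allyl group. On those grounds it expected the bond breaking to run ahead of the bond forming. The forecaster thought that the cyanomethyl group would change this sequence hardly at all. The forecaster judged the product to be the more stable side, which should pull the transition state forward, but it reasoned that the stretching of the breaking bond would keep the transition state central. For the height of the barrier, the forecaster argued that the boat arrangement would cost something relative to a chair, and it thought that the methyl group on nitrogen would give some of that back.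

Two conventions are needed for the walk along the path: energies are given in electronic energy at B3LYP-D3(BJ)/def2-SVP in the gas phase, unless something else is named, and a barrier is counted from the minimum at the reactant end of the path. In addition, bond orders are Wiberg bond orders in the IAO basis and charges are IAO charges.

The place to look on the way up is the pair of atoms N7 and C9, with the gap between the two methylene ends beside it: at 25% of the stretch of the path in which the bonds change the electronic energy at B3LYP-D3(BJ)/def2-SVP in the gas phase is 33.5 kcal/mol above the minimum at the reactant end of the path, with C3-C1 at 2.62 Å (bond order 0.09), N7-C9 at 1.87 Å (0.69). The top of the profile is a barrier of 39.7 kcal/mol in electronic energy above the minimum at the reactant end of the path at B3LYP-D3(BJ)/def2-SVP in the gas phase, and a single-point treatment on the same geometry yields a barrier of 44.7 kcal/mol in electronic energy above the minimum at the reactant end of the path at ωB97M-V/def2-TZVP//B3LYP-D3(BJ)/def2-SVP in the gas phase. Regarding that height, the blind forecast of 31.0 kcal/mol for the barrier in electronic energy above the minimum at the reactant end of the path at B3LYP-D3(BJ)/def2-SVP in the gas phase came out 8.7 kcal/mol too low. The location of the summit is a separate question, and the blind forecast that the transition state would be central holds: judged by how far the bond changes have come, the transition state is central.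

Beyond the summit the attention passes to the two methylene carbons C3 and C1, with the separation of N7 from C9 as the companion quantity: at 74% of the stretch of the path in which the bonds change the electronic energy at B3LYP-D3(BJ)/def2-SVP in the gas phase is 30.6 kcal/mol above the minimum at the reactant end of the path, with C3-C1 at 2.06 Å (bond order 0.67), N7-C9 at 2.43 Å (0.11). On the sequence of the two bonds, the blind forecast that N7-C9 would change before C3-C1 along the path holds: along the path C3-C1 lags behind N7-C9. The forecast that the path would run in one stage holds: the path has a single stage.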